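How high is the barrier of this step, `CC(=O)[CH:7]=[N+:4]=[N-:9].C[C:8](C=O)=[CH2:2]>>CC(=O)[C@H:7]1[N:4]=[N:9][C@:8](C)(C=O)[CH2:2]1`, and what happens to the bonds on the way?

Start with the bonds. Two have to be made: C7-C2 forms and N9-C8 forms. No bond has to be broken outright. C7-N4 drops to a single bond, and C2-C8 drops to a single bond. N4 and N9 are joined by a double bond on both sides of the arrow as drawn.

Now look at each partner. The left one is `CC(=O)[CH:7]=[N+:4]=[N-:9]`. Its reacting chain runs C7, N4, N9. C7 carries one hydrogen and an acetyl group and is double-bonded to N4. N4 bears a formal plus charge and is double-bonded to N9, which bears a formal minus charge. The right partner is `[CH2:2]=[C:8](C)C=O`. Its carbon-carbon double bond joins C2, a methylene end, to C8, which bears a methyl group and a formyl group.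

Next, follow the atoms. C7 meets the methylene end, and N9 meets C8, so the chain of three atoms and the unit of two carbons close on each other. The product is `CC(=O)[C@@H:7]1[CH2:2][C@@:8](C)(C=O)[N:9]=[N:4]1`, which carries no formal charge. Its ring holds five atoms: C7, N4, N9, C8 and C2. C7 keeps its hydrogen and its acetyl group and is now bonded to N4 and C2. C8 keeps its methyl and formyl groups and is now bonded to N9 and C2. Both of these ring carbons are stereocentres as drawn. The acetyl and formyl groups stand outside the ring, and no bond within them changes. At the saddle point the reacting atoms form a ring of five atoms, and both new bonds belong to the same step.

No structure was relaxed in a solvent: each number there rests on single points at the gas-phase geometries and is set against the gas phase; energies are electronic, at B3LYP-D3(BJ)/def2-SVP, the barrier counted from the complex of the two partners; 0.5 kcal/mol or less counts as about the same. In the calculation, this step has a barrier of 17.2 kcal/mol in the gas phase. For acetonitrile, the conductor-like model lowers the barrier by 1.4 kcal/mol; SMD lowers it by 1.8 kcal/mol. For toluene, the conductor-like model lowers the barrier by 0.7 kcal/mol; SMD lowers it by 0.8 kcal/mol. Acetonitrile leaves the barrier 0.7 kcal/mol below where toluene leaves it, both in the conductor-like model. The charges are IAO charges. The labelled atoms are the carbon C7 with the nitrogens N4 and N9 of the first partner and the alkene carbons C2 and C8 of the second; at them C7-C2 forms, N9-C8 forms, C7-N4 drops to a single bond and C2-C8 drops to a single bond. Signs aside, the labelled atoms bear 0.25 e less charge at the transition state than at the reactant end of the path. Of every 100 steps computed alike whose labelled atoms bear over 0.10 e less charge, signs aside, at the transition state, acetonitrile in the conductor-like model lowers the barrier in 31, leaves it about the same in 36 and raises it in 33: this step is one of the 31 with the lower barrier; in SMD acetonitrile lowers this step's barrier.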